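The bonds to be made and broken between the labelled atoms are read from the reaction `COC(=O)[N-:9]/[N+:7](C)=[N:6]/C.C1C[CH:4]=[CH:2]O1>>COC(=O)[N:9]1[N:7](C)[N:6](C)[C@@H:4]2CCO[C@H:2]12`. As drawn, from left to right, this step is a 1,3-dipolar cycloaddition of an azimine to an alkene. The left side holds two molecules. The azimine is an open chain of three nitrogens, N9, N7 and N6. N9 carries a methoxycarbonyl group and the formal negative charge, N7 carries a methyl group and the formal positive charge, and N6 carries a methyl group and is drawn double-bonded to N7. The alkene is a five-membered ring of one oxygen and four carbons, with C4 and C2 as its double-bonded pair. C2 is bonded to the ring oxygen and C4 to a methylene group of the ring, and each of the two carries one hydrogen. The right side holds one neutral molecule with two fused five-membered rings. N6-C4 forms and N9-C2 forms. N6-N7 drops to a single bond, and C4-C2 drops to a single bond. No bond between two atoms is gone on the product side. The new ring runs N9, N7, N6, C4, C2 and shares C4-C2 with the oxygen ring. C4 and C2 are drawn as stereocentres of defined configuration. One set of geometries, optimised at B3LYP-D3(BJ)/def2-SVP, serves both levels; a reaction energy is the difference between the separate, relaxed molecules of the two sides; the energies are electronic, in the gas phase. From M06-2X/def2-TZVP to ωB97M-V/def2-TZVP this step's reaction energy goes from -45.6 kcal/mol to -47.6 kcal/mol: a shift of -2.0 kcal/mol. Among the 232 steps counted for this class, shifts run from -2.6 kcal/mol to -1.2 kcal/mol in eight cases of ten, with a median of -2.1 kcal/mol; this step, one of those counted, lies inside that span. As to a further step of the class, take 2.1 kcal/mol off its reaction energy at M06-2X/def2-TZVP to estimate the one at ωB97M-V/def2-TZVP, usually to within 0.9 kcal/mol, that span's farthest reach from its median; the margin is on the shift between the two levels alone, not on how accurate either level is. On this step: -45.6 kcal/mol less 2.1 kcal/mol gives -47.7 kcal/mol, against -47.6 kcal/mol at ωB97M-V/def2-TZVP, a gap of 0.1 kcal/mol, inside the margin.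

How often such an estimate holds was counted on some computed cases of the class; for further cases it may hold less often.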